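`COC(=O)[C@@:2]12[CH:7]=[CH:8][C@@H:1]([C:5](=O)[O:4]1)[C:3](C(C)=O)=[CH:9]2`

Notes to self on the bridged lactone. Start with the drawing. C2 carries the methyl ester group and is bonded to O4 of the lactone bridge. C1 carries one hydrogen and is bonded to C5, the carbonyl carbon of that bridge. C3 sits next to C1 and carries the acetyl group. The bonds C3-C9 and C8-C7 are drawn double, and the carbon ring has six atoms.

The step as drawn: `COC(=O)[C@@:2]12[CH:7]=[CH:8][C@@H:1]([C:5](=O)[O:4]1)[C:3](C(C)=O)=[CH:9]2>>COC(=O)[c:2]1[cH:7][cH:8][cH:1][c:3](C(C)=O)[cH:9]1.O=[C:5]=[O:4]`

As drawn, from left to right, this step is a retro-Diels-Alder loss of carbon dioxide from the bicyclic adduct of a 2-pyrone and an alkyne.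

Reading the two sides against each other, C1-C5 breaks and C2-O4 breaks. The bridge leaves as `O=C=O`, and the carbon ring ends up as `COC(=O)c1cccc(C(C)=O)c1`, a benzene ring with both groups still on it.

Before any number, what should the structures give? The forecaster reasoned that the new benzene ring should repay the loss of the bicycle. It expected the two carbonyl bonds of carbon dioxide to push the same way. For the climb to the saddle point, the forecaster reasoned that the ester on C2 and the acetyl group should ease the way slightly. It thought that the bicycle should give up part of its tension as the bonds stretch.

Now the energies. The level is ωB97M-V/def2-TZVP//B3LYP-D3(BJ)/def2-SVP in the gas phase and the energies are given in electronic energy, unless something else is named; a barrier is counted from the reactant at its lowest located minimum. For this saddle point the calculation gives a barrier of 19.1 kcal/mol in electronic energy above the reactant at its lowest located minimum at ωB97M-V/def2-TZVP//B3LYP-D3(BJ)/def2-SVP in the gas phase. The blind forecast of 23.0 kcal/mol for the barrier in electronic energy above the reactant at its lowest located minimum at ωB97M-V/def2-TZVP//B3LYP-D3(BJ)/def2-SVP in the gas phase lies 3.9 kcal/mol over the calculated value.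

That figure is the bare electronic one, so next come the other kinds of energy. Zero-point energy is the vibrational energy that a molecule keeps even in its lowest state. With that term included, the step has a barrier of 17.7 kcal/mol in electronic energy with zero-point energy above the reactant at its lowest located minimum at ωB97M-V/def2-TZVP//B3LYP-D3(BJ)/def2-SVP in the gas phase. Enthalpy comes next, with a barrier of 17.8 kcal/mol in enthalpy above the reactant at its lowest located minimum at ωB97M-V/def2-TZVP//B3LYP-D3(BJ)/def2-SVP in the gas phase. The free energy then appears as a barrier of 17.7 kcal/mol in free energy (harmonic, 1 atm) above the reactant at its lowest located minimum at ωB97M-V/def2-TZVP//B3LYP-D3(BJ)/def2-SVP in the gas phase. Treating the low modes differently gives a barrier of 17.7 kcal/mol in free energy (low modes after Grimme, 1 atm) above the reactant at its lowest located minimum at ωB97M-V/def2-TZVP//B3LYP-D3(BJ)/def2-SVP in the gas phase. Switching the standard state gives a barrier of 17.7 kcal/mol in free energy (harmonic, 1 M) above the reactant at its lowest located minimum at ωB97M-V/def2-TZVP//B3LYP-D3(BJ)/def2-SVP in the gas phase and a barrier of 17.7 kcal/mol in free energy (low modes after Grimme, 1 M) above the reactant at its lowest located minimum at ωB97M-V/def2-TZVP//B3LYP-D3(BJ)/def2-SVP in the gas phase.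

Back to electronic energy, keeping the geometries and swapping the method. On the geometries optimised at B3LYP-D3(BJ)/def2-SVP, the saddle point's and those of the minima on both sides, the barrier in electronic energy above the reactant at its lowest located minimum in the gas phase comes to 13.3 kcal/mol at B3LYP-D3(BJ)/def2-SVP, 19.2 kcal/mol at M06-2X/6-311+G(d,p), 19.6 kcal/mol at M06-2X/def2-TZVP and 19.1 kcal/mol at ωB97M-V/def2-TZVP. Two shifts are worth writing down from that comparison. Going from B3LYP-D3(BJ)/def2-SVP to M06-2X/6-311+G(d,p)//B3LYP-D3(BJ)/def2-SVP, in electronic energy in the gas phase, raises the barrier, counted from the reactant at its lowest located minimum, by 5.9 kcal/mol. In the same way, going from B3LYP-D3(BJ)/def2-SVP to M06-2X/def2-TZVP//B3LYP-D3(BJ)/def2-SVP, in electronic energy in the gas phase, raises the barrier, counted from the reactant at its lowest located minimum, by 6.3 kcal/mol.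

Last question: where does the step lead? The path has a reaction energy of -53.2 kcal/mol in electronic energy between the minima at the two ends of the path at ωB97M-V/def2-TZVP//B3LYP-D3(BJ)/def2-SVP in the gas phase. The same path has a reaction energy of -60.4 kcal/mol in electronic energy between the minima at the two ends of the path at B3LYP-D3(BJ)/def2-SVP in the gas phase. The step also shows a reaction energy of -49.0 kcal/mol in electronic energy between the separate, relaxed molecules of the two sides at ωB97M-V/def2-TZVP//B3LYP-D3(BJ)/def2-SVP in the gas phase. The blind forecast of -47.0 kcal/mol for the reaction energy in electronic energy between the separate, relaxed molecules of the two sides at ωB97M-V/def2-TZVP//B3LYP-D3(BJ)/def2-SVP in the gas phase lies 2.0 kcal/mol over the calculated value and counts as a hit.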